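Which groups sit on or next to the reacting atoms? The drawing gives the answer: `COCC(=O)[N:4]=[S@@:7](C)[CH2:3][C:8](C)=[CH2:9]>>COCC(=O)[N:4]([CH2:9][C:8](C)=[CH2:3])[S:7]C`. As drawn, from left to right, this step is a [2,3] rearrangement of an allyl sulfilimine to an N-allyl sulfenamide.

What does each reacting atom carry in the reactant? S7 bears a methyl group, is joined to N4 by a double bond as drawn, and holds the allyl chain through C3. N4 bears a methoxyacetyl group, attached through its carbonyl carbon. The chain runs from the methylene C3 to C8, which carries a methyl group, and ends at the terminal methylene C9, joined to C8 by a double bond.

Which bonds change between these labelled atoms? C3-S7 breaks, and the new bond C9-N4 forms. Within the chain, C9-C8 drops to a single bond and C8-C3 rises to a double bond.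

What is new in the product? N4 now carries the chain through C9 beside its acyl group, and a single bond joins it to S7, a sulfenamide sulfur that bears the methyl group. C3 has become the terminal methylene of the new alkene.

Barriers from the reactant at its lowest located minimum, in electronic energy, in the gas phase, on geometries optimised at B3LYP-D3(BJ)/def2-SVP. -2.6 kcal/mol: by so much this step's barrier moves from B3LYP/def2-SVP, 18.4 kcal/mol, to B3LYP-D3(BJ)/def2-SVP, 15.8 kcal/mol. Eight of ten of the 70 steps of its class computed alike show a move between -3.3 kcal/mol and -0.8 kcal/mol, with a median of -2.0 kcal/mol: this step lies inside that span. Take the barrier at B3LYP/def2-SVP of a next step computed alike and add the median of its class; the barrier at B3LYP-D3(BJ)/def2-SVP should lie within 1.3 kcal/mol of that: no fewer than eight of ten counted steps lay within the allowance. With nothing added this step's barrier at B3LYP/def2-SVP lies 2.6 kcal/mol from the one at B3LYP-D3(BJ)/def2-SVP; the class's median brings it to 16.4 kcal/mol, which is 0.6 kcal/mol off: within the allowance. This step belongs to the 70 steps counted.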